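Start with the drawing, groups on the reacting atoms first, in `C1CC1[N+:2](=[CH2:6])[O-:7].FC(F)[C:9]#[CH:8]>>FC(F)[C:9]1=[CH:8][CH2:6][N:2](C2CC2)[O:7]1`: N2 carries the cyclopropyl group and a formal positive charge, C6 is a bare methylene end, O7 carries a formal negative charge, C9 bears the difluoromethyl group, and C8 keeps its one hydrogen.

As drawn, from left to right, this step is a 1,3-dipolar cycloaddition of a nitrone to an alkyne.

C6-C8 forms and O7-C9 forms. C6-N2 drops to a single bond, and C8-C9 is drawn as a double bond in the product. C6, C8, C9, O7 and N2 make up the new ring of five atoms.

The forecaster reasoned that the difluoromethyl group would lower the alkyne's orbitals and make it a better electrophilic partner. It thought that an alkyne pi system would be stiffer than an alkene's, and that the fluorinated group should bring the barrier under that of a plain alkyne. The forecaster expected the step to run downhill because two pi bonds would give way to two new single bonds. It assumed that the new ring and the lost nitrone conjugation would take back part of that gain.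

From here on, energies are given in electronic energy at ωB97M-V/def2-TZVP//B3LYP-D3(BJ)/def2-SVP in the gas phase, unless something else is named, and a barrier is counted from the separated molecules. The calculation finds a barrier of 9.0 kcal/mol in electronic energy above the separated molecules at ωB97M-V/def2-TZVP//B3LYP-D3(BJ)/def2-SVP in the gas phase. For the climb, the blind forecast of 15.0 kcal/mol for the barrier in electronic energy above the separated molecules at ωB97M-V/def2-TZVP//B3LYP-D3(BJ)/def2-SVP in the gas phase was 6.0 kcal/mol too high.

Now the same saddle point in other kinds of energy. Zero-point energy brings a barrier of 10.2 kcal/mol in electronic energy with zero-point energy above the separated molecules at ωB97M-V/def2-TZVP//B3LYP-D3(BJ)/def2-SVP in the gas phase. Enthalpy brings a barrier of 9.7 kcal/mol in enthalpy above the separated molecules at ωB97M-V/def2-TZVP//B3LYP-D3(BJ)/def2-SVP in the gas phase. The harmonic free energy brings a barrier of 22.7 kcal/mol in free energy (harmonic, 1 atm) above the separated molecules at ωB97M-V/def2-TZVP//B3LYP-D3(BJ)/def2-SVP in the gas phase.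

The treatment of low modes after Grimme gives each vibration an entropy between that of a harmonic oscillator and that of a free rotor, closer to the rotor the softer the vibration, while zero-point energy and enthalpy stay harmonic.

That treatment yields a barrier of 23.4 kcal/mol in free energy (low modes after Grimme, 1 atm) above the separated molecules at ωB97M-V/def2-TZVP//B3LYP-D3(BJ)/def2-SVP in the gas phase. Changing the standard state gives a barrier of 20.8 kcal/mol in free energy (harmonic, 1 M) above the separated molecules at ωB97M-V/def2-TZVP//B3LYP-D3(BJ)/def2-SVP in the gas phase. With the Grimme treatment, the same change gives a barrier of 21.5 kcal/mol in free energy (low modes after Grimme, 1 M) above the separated molecules at ωB97M-V/def2-TZVP//B3LYP-D3(BJ)/def2-SVP in the gas phase.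

Next, the level of theory. Keeping the structures of the saddle point and of the minima on both sides as B3LYP-D3(BJ)/def2-SVP gave them, the barrier in electronic energy above the separated molecules in the gas phase is 3.3 kcal/mol at B3LYP-D3(BJ)/def2-SVP, 5.2 kcal/mol at M06-2X/6-31G(d), 2.0 kcal/mol at PBE0-D3(BJ)/def2-SVP and 9.0 kcal/mol at ωB97M-V/def2-TZVP. Taking the other levels one at a time, set against B3LYP-D3(BJ)/def2-SVP, M06-2X/6-31G(d)//B3LYP-D3(BJ)/def2-SVP raises the barrier, counted from the separated molecules, by 1.9 kcal/mol, both in electronic energy in the gas phase. Next, set against B3LYP-D3(BJ)/def2-SVP, PBE0-D3(BJ)/def2-SVP//B3LYP-D3(BJ)/def2-SVP lowers the barrier, counted from the separated molecules, by 1.3 kcal/mol, both in electronic energy in the gas phase.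

Continuum models come last. Going from the gas phase to a conductor-like polarizable continuum model of toluene at B3LYP-D3(BJ)/def2-SVP, in electronic energy, raises the barrier, counted from the separated molecules, by 1.7 kcal/mol; going from the gas phase to the SMD (solvation model based on density) continuum model of toluene at B3LYP-D3(BJ)/def2-SVP, in electronic energy, raises the barrier, counted from the separated molecules, by 1.2 kcal/mol. Going from the gas phase to a conductor-like polarizable continuum model of acetonitrile at B3LYP-D3(BJ)/def2-SVP, in electronic energy, raises the barrier, counted from the separated molecules, by 3.1 kcal/mol; going from the gas phase to the SMD (solvation model based on density) continuum model of acetonitrile at B3LYP-D3(BJ)/def2-SVP, in electronic energy, raises the barrier, counted from the separated molecules, by 2.1 kcal/mol.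

Where does the step lead? The minima give a reaction energy in electronic energy between the minima at the two ends of the path at ωB97M-V/def2-TZVP//B3LYP-D3(BJ)/def2-SVP in the gas phase that comes to -45.3 kcal/mol. The same minima also give a reaction energy in electronic energy between the minima at the two ends of the path at B3LYP-D3(BJ)/def2-SVP in the gas phase that comes to -42.8 kcal/mol. The relaxed molecules give a reaction energy in electronic energy between the separate, relaxed molecules of the two sides at ωB97M-V/def2-TZVP//B3LYP-D3(BJ)/def2-SVP in the gas phase that comes to -54.9 kcal/mol. The blind forecast of -36.0 kcal/mol for the reaction energy in electronic energy between the separate, relaxed molecules of the two sides at ωB97M-V/def2-TZVP//B3LYP-D3(BJ)/def2-SVP in the gas phase was 18.9 kcal/mol too high.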